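Which bonds between the labelled atoms are made and broken in `C[C:8]1(C)[S:1][CH:3]=[CH:9][CH:7]=[C:6]1Oc1ccccc1>>C[C:8](C)=[C:6](Oc1ccccc1)/[CH:7]=[CH:9]\[CH:3]=[S:1]`, and what barrier does the calculation give for this step? As drawn, from left to right, this step is a six-electron ring opening of a 2H-thiopyran, in which the bond from sulfur to the saturated ring carbon breaks, to an open-chain thiocarbonyl compound with a cis middle double bond. S1-C8 is the bond that breaks, and no two atoms that stand apart in the reactant become bonded. The reactant is a six-membered ring of S1, C3, C9, C7, C6 and C8. S1 is bonded to C3 and C8 in the ring. C8 is the ring carbon that carries two methyl groups, and C6, its neighbour, carries a phenoxy group through oxygen. Ring double bonds join C6 to C7 and C3 to C9, and C3, C9 and C7 bear one hydrogen each. C6-C7 drops to a single bond, C9-C3 drops to a single bond, S1-C3 rises to a double bond, C7-C9 rises to a double bond, and C8-C6 rises to a double bond. The product has no ring other than that of the phenoxy group. S1 is a terminal sulfur, bonded to C3 alone, and C3 bears C9 and its hydrogen besides. C8 bears its two methyl groups and a double bond to C6, which also holds the phenoxy group and C7. C6 and C3 are cis across C7-C9. B3LYP-D3(BJ)/def2-SVP, gas phase, for energies, geometries and harmonic frequencies alike; in this class one molecule passes through the saddle point, and both barriers count from the reactant at its lowest located minimum. Vibrations keep half a quantum each even at absolute zero: the zero-point energy; its change on the way to the saddle point goes into the barrier. A correction of -1.3 kcal/mol leads from this step's barrier of 22.8 kcal/mol in electronic energy to 21.5 kcal/mol with zero-point energy. -1.4 kcal/mol is the median correction over 53 of the class's steps, and -1.5 kcal/mol to -1.2 kcal/mol holds four in five of them; the step told here lies inside that range. On a further step of the class take 1.4 kcal/mol off the electronic barrier and keep a margin of 0.2 kcal/mol: that held in at least four of five counted steps. Tried on this step: 22.8 kcal/mol with 1.4 kcal/mol taken off comes to 21.4 kcal/mol; the calculation gives 21.5 kcal/mol: 0.1 kcal/mol off, inside the margin. With the geometries unchanged, a better level, ωB97M-V/def2-TZVP, gives this step an electronic barrier of 31.9 kcal/mol.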